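`c1(ccc(cc1)[S:7][C@@H:8](C(c1ccccc1)=O)C)Cl.c1ccc2C([N:2](C(=O)c2c1)[O:3])=O`

The forecaster thought first of an electrophilic oxygen radical at O3 when it saw `c1(ccc(cc1)[S:7][C@@H:8](C(c1ccccc1)=O)C)Cl.c1ccc2C([N:2](C(=O)c2c1)[O:3])=O>>c1cc(C(=O)[C:8]([S:7]c2ccc(cc2)Cl)C)ccc1.c1cccc2C([N:2](C(c21)=O)[OH:3])=O`. The forecaster was shown the structures, the bonds that change, the method and the questions, and no number.

The reaction is a hydrogen atom transfer to the phthalimide N-oxyl radical.

What do the drawings themselves say? In the substrate, C8 carries a methyl group, a benzoyl group, the sulfur S7 with its chlorophenyl ring, and H8. In the phthalimide oxyl, the radical oxygen O3 sits on the ring nitrogen N2. In the products, the former H8 is bonded to O3 and C8 is drawn as a carbon radical. C8-H8 breaks and H8-O3 forms in the same step.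

How hard should that transfer be? The forecaster reasoned that the carbon radical at C8 should be strongly stabilised. It thought the sulfur lone pair would donate into that centre and the carbonyl group would withdraw from it. The forecaster inferred that C8-H8 should be weak and that the oxygen-hydrogen bond at O3 should be noticeably stronger. The forecaster expected a polar effect to help as well, with the sulfur pushing electron density toward the electron-poor oxyl. It thought the carbonyl group would partly offset this. It expected a cost from aligning C8-H8 with the sulfur lone pair and the carbonyl pi system. It assumed that the two partners would lose some binding at the transfer geometry in the gas phase. That loss should raise the barrier slightly. From these factors the forecaster inferred a figure for the barrier.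

What should the transition state look like? The forecaster reasoned that an exothermic step should have a somewhat early transition state. It expected C8-H8 to be only moderately stretched there. It expected H8-O3 to remain slightly longer than C8-H8.

Now the energies. For these, gas-phase electronic energy is meant, measured from the complex of the two partners. The origin of the energies and geometries is OrbMol v2, a neural network potential. The potential was trained to match ωB97M-V/def2-TZVPD. A small network taught on like steps at the potential's target DFT level adjusted the electronic energies and left the geometries unchanged.

How high does the barrier lie? The calculation gives a 19.6 kcal/mol barrier. The blind forecast of 8.0 kcal/mol for the barrier was 11.6 kcal/mol too low. Only one starting arrangement and conformer of the partners was followed.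

And the step as a whole? It comes out at a -3.1 kcal/mol reaction energy, between the minima at either end, the products lying together as one complex.

What of the bonds next to the reacting atoms? On the substrate side the optimised structures have C8-S7 at 1.82 Å in the path's first minimum, C8-S7 measuring 1.76 Å at the saddle and C8-S7 measuring 1.72 Å in the path's last minimum. On the oxyl side they have N2-O3 of length 1.25 Å at the path's start, N2-O3 measuring 1.32 Å in the transition structure and N2-O3 measuring 1.36 Å at the product end of the path.

How far is the breaking bond stretched at the transition state? The reactant shows a C8-H8 distance of 1.09 Å at the path's start, and the transition state shows C8-H8 at 1.31 Å at the saddle. The forecast of 1.25 Å for C8-H8 was 0.06 Å too short.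

Last comes the new bond at O3. The product has H8-O3 of length 0.99 Å in the path's last minimum, and the transition state has an H8-O3 length of 1.26 Å in the transition state. The guess of 1.28 Å for H8-O3 turned out 0.02 Å too long. The electronic energies include no zero-point energy, while a hydrogen moves in this step. A hydrogen bond that is not drawn joins the former H8 to a carbonyl oxygen (two bonds from C8) at the end.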